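In the alkyne `c1csc([C:1]#[CH:2])c1`, C1 carries a thiophene ring, attached through the ring carbon next to sulfur, and C2 at the other end of the triple bond carries one hydrogen and nothing else. In the borane `C1CO[BH:4]O1`, B4 carries H4 and two oxygen atoms, and those oxygen atoms are linked to each other by a two-carbon bridge, which closes a ring around boron. Each of the two rings in the partners has five members. The reaction as drawn is `c1csc([C:1]#[CH:2])c1.C1CO[BH:4]O1>>c1csc([C:1](=[CH2:2])[B:4]2OCCO2)c1`. As drawn, from left to right, this step is a hydroboration of an alkyne by a free monomeric borane, boron and hydrogen adding to one side over four centres.

On the right-hand side, C1 holds the thiophene ring and B4, and C2 holds the former H4 next to its original hydrogen. Two bonds have to form, C1-B4 and C2-H4, and one has to break, B4-H4. C1-C2 is drawn triple on the left and double on the right. Boron ends on the carbon that bears the ring, and H4 on the carbon that already bears a hydrogen. The oxygen atoms stay bonded to B4 on both sides, and neither the thiophene ring nor the two-carbon bridge is touched in the drawing. Three things stay open from the drawing alone: where the transition state lies, how high it stands, and how far the bonds have changed there.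

In what comes, unless something else is named, an energy here is an electronic energy at B3LYP-D3(BJ)/def2-SVP in the gas phase and a barrier is counted from the complex of the two partners. The bond orders are of Wiberg's kind, in the IAO basis and the charges are IAO charges. Along the path the bonds change in one stage. The atoms to watch are C1, C2, B4 and H4: once 26% of the stretch of the path in which the bonds change lies behind, the electronic energy at B3LYP-D3(BJ)/def2-SVP in the gas phase has come to 29.7 kcal/mol above the complex of the two partners; C1-B4 measures 2.14 Å (bond order 0.23), C2-H4 measures 2.12 Å (0.01), B4-H4 measures 1.22 Å (0.87). Where does the transition state lie? 51% of the stretch of the path in which the bonds change lies before the transition state. What do C1-B4, C2-H4 and B4-H4 measure at that point? Once 51% of the stretch of the path in which the bonds change lies behind, the electronic energy at B3LYP-D3(BJ)/def2-SVP in the gas phase has come to 37.5 kcal/mol above the complex of the two partners; C1-B4 measures 1.80 Å (bond order 0.48), C2-H4 measures 1.67 Å (0.18), B4-H4 measures 1.27 Å (0.64). How high is the barrier? The calculation finds a barrier that comes to 37.5 kcal/mol in electronic energy above the complex of the two partners at B3LYP-D3(BJ)/def2-SVP in the gas phase. Beside it stands a barrier that comes to 39.1 kcal/mol in electronic energy above the complex of the two partners at ωB97M-V/def2-TZVP//B3LYP-D3(BJ)/def2-SVP in the gas phase. How far have the three bonds changed at the transition state? The three forming and breaking bonds have made 33% of their change in bond order at the transition state, on average: by that measure (under 40% early, over 60% late) it is early; where it lies on the way, in per cent of the stretch, is another measure.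

Turn then to C1-B4, and to H4 between B4 and C2: once 98% of the stretch of the path in which the bonds change lies behind, the electronic energy at B3LYP-D3(BJ)/def2-SVP in the gas phase has come to 7.6 kcal/mol below the complex of the two partners; C1-B4 measures 1.51 Å (bond order 0.89), C2-H4 measures 1.11 Å (0.91), B4-H4 measures 2.01 Å (0.04). The path goes on beyond the point at 98% of that stretch: the energy there is still 38.0 kcal/mol above the minimum at the product end of the path. Over the whole step the calculation arrives at a reaction energy that comes to -45.6 kcal/mol in electronic energy between the minima at the two ends of the path at B3LYP-D3(BJ)/def2-SVP in the gas phase.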